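On seeing `COc1ccc(cc1)CN(C)c1n[c:3]([Cl:8])nc(-c2occc2)c1.C[S-:4]>>c1cc(CN(C)c2n[c:3]([S:4]C)nc(-c3ccco3)c2)ccc1OC.[Cl-:8]`, the forecaster mistook the carbon between the two ring nitrogens for the most activated kind of position on such a ring; that carbon is activated, but the positions para to a ring nitrogen are usually more so. The substrate is built on a six-membered ring with two nitrogens. One ring carbon carries a furan ring, and another carries an amino nitrogen with a methyl group and a methoxybenzyl group. C3 bears Cl8 in the substrate and S4 in the product. S4 is the sulfur of the methanethiolate, and Cl8 leaves as chloride. C3-S4 forms and C3-Cl8 breaks. In kind, the step is an attack by an anion at an aromatic carbon that bears a halogen.

The forecaster reasoned that both flanking nitrogens could take up negative charge. It argued that the amino group should place density on those nitrogens and reduce their ability to accept more. In the gas phase, the forecaster expected the bare thiolate to be bound to the substrate by attraction between ion and dipole. It reasoned that this binding would lower the energy of the pair and add to the barrier. The forecaster thought that sulfur, as a soft nucleophile, would gain less on addition than an oxygen anion. It judged from these points how high the barrier should be.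

For the bonds, the forecaster reasoned that chloride would be a good leaving group. It pictured a single transition state with charge spread over the ring and the two partial bonds. It expected both partners to be substantially bound to C3. C3-Cl8 should be clearly stretched there, and C3-S4 should stand well above its final length.

Now the calculation. OrbMol v2 (a neural network potential) produced energies and geometries. Values are gas-phase electronic energy, measured from the partners' complex.

How high is the climb? For this step the computation finds a 14.6 kcal/mol barrier. The blind guess of 15.0 kcal/mol for the barrier lies 0.4 kcal/mol over the calculated value. Beside that barrier stands a reaction energy that comes to -32.2 kcal/mol from start to end of the path, where the products remain together as one complex. The start is one located arrangement of the partners, in one conformer, which need not be the lowest.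

What do the two changing bonds look like? GFN2-xTB provided charges and Wiberg bond orders. The computed structure shows a bond order of 0.30 for C3-S4 in the transition structure and a bond order of 0.91 for C3-Cl8.

The new bond to sulfur shows C3-S4 of length 1.75 Å at the end of the path against a C3-S4 distance of 2.57 Å at the transition state. The forecast of 2.25 Å for C3-S4 is 0.32 Å shorter than the calculated value. The bond to chlorine shows C3-Cl8 measuring 1.76 Å at the reactant end of the path against a C3-Cl8 distance of 1.77 Å in the transition state. The guess of 2.10 Å for C3-Cl8 is 0.33 Å longer than the calculated value. The potential approximates ωB97M-V/def2-TZVPD. A fit to DFT on related steps lowered the energy of the saddle point by three tenths of a kcal/mol.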